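In `C/[N:8]=[N+:7](\C)[N-:9]C1CC1.C1C[CH:5]=[CH:6]O1>>C[N:8]1[N:7](C)[N:9](C2CC2)[C@@H:5]2CCO[C@H:6]12` the bonds to make are N8-C6 and N9-C5, and the drawing has no bond that breaks outright. The step drawn here, read from left to right, is a 1,3-dipolar cycloaddition of an azimine to an alkene. On the left stand two molecules. The azimine is an open chain of three nitrogens, N8, N7 and N9. N8 carries a methyl group and is drawn double-bonded to N7, which carries a methyl group of its own and the formal positive charge. N9, drawn singly bonded to N7, carries the formal negative charge and a cyclopropyl group. The alkene is a five-membered ring of four carbons and one oxygen, with its double bond between C5 and C6. C6 carries one hydrogen and is bonded to the ring oxygen; C5 carries one hydrogen and is bonded to a ring methylene group. On the right stands one fused bicyclic molecule with no formal charges. N8-C6 joins one end of the nitrogen chain to the carbon that bears oxygen, and N9-C5 joins the other end to the carbon beside the methylene group. N8-N7 drops to a single bond, and C6-C5 drops to a single bond. The new ring has five atoms, N8, N7, N9, C5 and C6, and it shares C6-C5 with the oxygen ring. Each reaction energy is taken between the separate, relaxed molecules of the two sides; the two levels differ in how the energy is computed, not in the structures: the geometries are those of B3LYP-D3(BJ)/def2-SVP; all energies are electronic energies in the gas phase. At B3LYP-D3(BJ)/def2-SVP this step's reaction energy is -37.8 kcal/mol; at B3LYP-D3(BJ)/def2-TZVP it is -29.1 kcal/mol: the reaction energy shifts by +8.7 kcal/mol. Among the 232 steps counted for this class, the same change of level shifts the reaction energy by +10.0 kcal/mol in the median, by +8.5 kcal/mol to +11.5 kcal/mol in eight of ten; this step, one of those counted, lies inside that span. Given a further step of the class, the class's rule gives that step's reaction energy at B3LYP-D3(BJ)/def2-TZVP as the one at B3LYP-D3(BJ)/def2-SVP plus 10.0 kcal/mol, give or take 1.5 kcal/mol (how far that span reaches from its median); such a margin covers the move from one level to the other and says nothing of the error left at the second. Applied to this step, the rule turns -37.8 kcal/mol into -27.8 kcal/mol (plus 10.0 kcal/mol); at B3LYP-D3(BJ)/def2-TZVP the calculation gives -29.1 kcal/mol; the difference, 1.3 kcal/mol, is inside the margin. B3LYP-D3(BJ)/def2-TZVP puts this step's reaction energy too high: on the same geometries ωB97M-V/def2-TZVP gives -41.1 kcal/mol.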